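Notes on this fork, starting from the drawings. The diene `CO[C:3](=[CH2:5])/[CH:8]=[CH:2]/OC` is an open chain of four carbons: C5, C3, C8, C2. C5 is a plain methylene end. C3 is an internal carbon and bears a methoxy group, and its neighbour C8 bears only hydrogen. C2, at the far terminus, bears the second methoxy group. One methoxy group therefore sits on a reacting terminus, and the other sits right next to the opposite terminus. The alkyne `N#C[C:4]#[CH:9]` has two reacting carbons: C9 bears hydrogen and C4 bears the cyano group. The two ends of the diene differ and the two ends of the alkyne differ, so two orientations are open.

Path 1 joins C5 to C9 and C2 to C4, so C5-C9 and C2-C4 form. Its product is `CO[C:3]1=[CH:8][C@@H:2](OC)[C:4](C#N)=[CH:9][CH2:5]1`, with the cyano group on the ring carbon next to the methoxy-bearing C2. Path 2 joins C5 to C4 and C2 to C9, so C5-C4 and C2-C9 form. Its product is `CO[C:3]1=[CH:8][C@H:2](OC)[CH:9]=[C:4](C#N)[CH2:5]1`, with the cyano group on the ring carbon next to the methylene carbon C5. Each product has a six-membered ring. On both paths C3-C8 rises to a double bond, while C5-C3 drops to a single bond and C8-C2 drops to a single bond. The alkyne's triple bond ends up drawn as a ring double bond.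

What should the structures alone give away? The forecaster reasoned that both methoxy groups would act as donors and push the largest coefficient of the filled frontier orbital onto C5. It reasoned that C5 should be the most nucleophilic end of the diene, while C2 would be the less nucleophilic end. The forecaster thought that the cyano group would concentrate the empty frontier orbital on C9 and leave the smaller coefficient on C4. The forecaster reasoned that the best pairing would join C5 to C9, and that path 2 would be the mismatched one. Both donors should reinforce the same orientation. The forecaster expected that path 1 would have the lower barrier, and that the gap would be clear.

The setting, unless another is named: electronic energy, ωB97M-V/def2-TZVP//B3LYP-D3(BJ)/def2-SVP, the gas phase, with a barrier measured from the separated molecules. The blind forecast that path 1 would have the lower barrier holds: the barrier in electronic energy above the separated molecules at ωB97M-V/def2-TZVP//B3LYP-D3(BJ)/def2-SVP in the gas phase on path 2, 21.0 kcal/mol, is higher than that on path 1, 17.7 kcal/mol. On the size of the separation, the blind forecast of 3.5 kcal/mol for the gap by which path 1 would lie below the other, both barriers taken in electronic energy above the separated molecules at ωB97M-V/def2-TZVP//B3LYP-D3(BJ)/def2-SVP in the gas phase, came out 0.2 kcal/mol too large, which counts as a hit. The barrier in electronic energy above the separated molecules at ωB97M-V/def2-TZVP//B3LYP-D3(BJ)/def2-SVP in the gas phase of path 2 lies 3.3 kcal/mol above that of path 1, and path 1 is favoured over path 2, of the paths computed.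

Now, what do the two saddle points look like? On each path the reacting atoms form a ring of six atoms. The bond orders are of Wiberg's kind, in the IAO basis and the charges are IAO charges, at B3LYP-D3(BJ)/def2-SVP. The transition state is early in both paths.

How far has each new bond come? Path 1 shows lengths of 1.99 Å for C5-C9 and 2.82 Å for C2-C4 at the transition state of path 1. At the transition state of path 1, C5-C9 is further along than C2-C4. Path 2 shows lengths of 2.27 Å for C5-C4 and 2.21 Å for C2-C9 at the transition state of path 2. At the transition state of path 2, C2-C9 and C5-C4 are about equally far along.

Where does the charge sit at these two points? Start at the methylene end: the charge on C5 at the transition state of path 1, -0.34 e, and that at the transition state of path 2, -0.34 e, are about the same. The methoxy-bearing terminus comes as C2 with a charge of 0.13 e at the transition state of path 1, and on the other path as C2 with a charge of 0.11 e at the transition state of path 2. On the alkyne carbons, path 1 has C9 with a charge of -0.14 e at the transition state of path 1 and C4 with a charge of -0.15 e. Path 2 has C9 with a charge of -0.19 e at the transition state of path 2 and C4 with a charge of -0.08 e.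

On the product side, the reaction energy in electronic energy between the separate, relaxed molecules of the two sides at ωB97M-V/def2-TZVP//B3LYP-D3(BJ)/def2-SVP in the gas phase on path 1, -62.5 kcal/mol, and that on path 2, -62.1 kcal/mol, are about the same. One more pair of barriers for later reference: the barrier in electronic energy above the separated molecules at B3LYP-D3(BJ)/def2-SVP in the gas phase on path 2, 15.3 kcal/mol, is higher than that on path 1, 8.9 kcal/mol.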